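`C[B:2](C)[O:5][CH:7]=[CH2:8].c1csc([CH:3]=[O:4])c1`

Let us start with the ring of six atoms in which the bonds change: B2, O5, C7, C8, C3 and O4, all in `C[B:2](C)[O:5][CH:7]=[CH2:8].c1csc([CH:3]=[O:4])c1>>C[B:2](C)[O:4][C@H:3](c1cccs1)[CH2:8][CH:7]=[O:5]`. On the left, B2 carries two methyl groups and O5, and O5 sits on the vinyl carbon C7, with C8 as its methylene end. The other molecule brings C3, which carries O4 and the thiophene ring.

The step drawn here, read from left to right, is an aldol addition of a boron enolate to an aldehyde over a ring of six in which boron passes from the enolate's oxygen to the aldehyde's.

Reading the two sides against each other, we see that C8-C3 forms, B2-O4 forms and O5-B2 breaks. Along the ring, C7-O5 rises to a double bond, C8-C7 drops to a single bond and O4-C3 drops to a single bond. In the calculation the ring at the saddle point is a chair.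

So what do we write on the board as the barrier of this one saddle point? Which kind of energy do we quote, and from which zero do we count?

On this board, energies are given in electronic energy at ωB97M-V/def2-TZVP//B3LYP-D3(BJ)/def2-SVP in the gas phase and a barrier is counted from the separated molecules, unless something else is named. On that convention the step has a 5.4 kcal/mol barrier in electronic energy above the separated molecules at ωB97M-V/def2-TZVP//B3LYP-D3(BJ)/def2-SVP in the gas phase.

Now we walk through the kinds of energy for the same saddle point, staying with the separated molecules as our zero. Zero-point energy comes in with a 7.7 kcal/mol barrier in electronic energy with zero-point energy above the separated molecules at ωB97M-V/def2-TZVP//B3LYP-D3(BJ)/def2-SVP in the gas phase. Next on the board is a 6.5 kcal/mol barrier in enthalpy above the separated molecules at ωB97M-V/def2-TZVP//B3LYP-D3(BJ)/def2-SVP in the gas phase. Free energy enters as a 22.1 kcal/mol barrier in free energy (harmonic, 1 atm) above the separated molecules at ωB97M-V/def2-TZVP//B3LYP-D3(BJ)/def2-SVP in the gas phase. Treating the low modes after Grimme gives a 22.5 kcal/mol barrier in free energy (low modes after Grimme, 1 atm) above the separated molecules at ωB97M-V/def2-TZVP//B3LYP-D3(BJ)/def2-SVP in the gas phase.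

A standard state fixes the concentration or pressure at which each dissolved species has its free energy quoted. Passing from the pressure-based state to the concentration-based one, the harmonic treatment gives a 20.2 kcal/mol barrier in free energy (harmonic, 1 M) above the separated molecules at ωB97M-V/def2-TZVP//B3LYP-D3(BJ)/def2-SVP in the gas phase. The Grimme treatment of the low modes on that same state gives a 20.6 kcal/mol barrier in free energy (low modes after Grimme, 1 M) above the separated molecules at ωB97M-V/def2-TZVP//B3LYP-D3(BJ)/def2-SVP in the gas phase.

Now we change the zero itself: the two molecules also form a complex, and that complex is the minimum at the reactant end of the path. In that count the step faces an 8.3 kcal/mol barrier in electronic energy above the complex of the two partners at ωB97M-V/def2-TZVP//B3LYP-D3(BJ)/def2-SVP in the gas phase. Its free-energy counterpart is a 10.9 kcal/mol barrier in free energy (low modes after Grimme, 1 M) above the complex of the two partners at ωB97M-V/def2-TZVP//B3LYP-D3(BJ)/def2-SVP in the gas phase.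

How far apart do the two zeros lie? Counted from the complex of the two partners the barrier in electronic energy at B3LYP-D3(BJ)/def2-SVP in the gas phase is 5.7 kcal/mol higher than counted from the separated molecules. The depth of the complex is no sharp number here: in a double-zeta basis close partners borrow each other's basis functions, and that lowers both the complex and the transition state by a few kcal/mol against the separated molecules.

Where does the step lead from here? The step has a reaction energy of -20.0 kcal/mol in electronic energy between the minima at the two ends of the path at ωB97M-V/def2-TZVP//B3LYP-D3(BJ)/def2-SVP in the gas phase. The same step has a reaction energy of -16.8 kcal/mol in electronic energy between the minima at the two ends of the path at B3LYP-D3(BJ)/def2-SVP in the gas phase.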